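`CCC[C:7]([C-:9](C#N)[N+:8](c1ccccc1)=[CH2:1])=[O:3]`

We need C1-O3 made, and that is the one new bond in `CCC[C:7]([C-:9](C#N)[N+:8](c1ccccc1)=[CH2:1])=[O:3]>>CCC[C:7]1=[C:9](C#N)[N:8](c2ccccc2)[CH2:1][O:3]1`. As drawn, from left to right, this step is a ring closure of an acyl azomethine ylide to a 4-oxazoline. No bond is drawn as breaking outright, yet the drawing around the new bond changes too: C7-O3 drops to a single bond, N8-C1 drops to a single bond, and C9-C7 rises to a double bond.

Let us look at what sits on these atoms. C1 is a methylene end, double-bonded to N8, and N8 carries the phenyl ring and the formal positive charge. C9 carries the formal negative charge and the cyano group. C7 is the carbonyl carbon, with a propyl chain on it, and O3 is its oxygen. The product carries a five-membered ring.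

So we have some questions on the board. How long is the new bond at the saddle point? How far has it come there, and do the neighbouring bonds move with it? Which of the two closing atoms gives up electrons? And how high is the climb?

Take the saddle point. The optimised structure has C1-O3 measuring 2.06 Å at the transition state, against C1-O3 measuring 1.45 Å at the product end of the path. To speak of bonding, we fix our terms: the charges are IAO charges and the bond orders are of Wiberg's kind, in the IAO basis, at B3LYP-D3(BJ)/def2-SVP. C1-O3 has made 32% of its change in bond order at the transition state, and the saddle point shows a bond order of 0.36 for C1-O3. For the bonds around it, the same structure shows a bond order of 1.33 for C9-C7, a bond order of 1.42 for N8-C1 and a bond order of 1.46 for C7-O3. As for its place between reactant and product, the saddle point is early.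

What about the electrons? For the methylene end, we set -0.19 e on C1 at the reactant end of the path beside -0.03 e on C1 at the transition state. For the oxygen, we set -0.48 e on O3 at the reactant end of the path beside -0.44 e on O3 at the transition state.

Now we can turn to energies. The level is ωB97X-D/def2-TZVP//B3LYP-D3(BJ)/def2-SVP in the gas phase, the energies are given in electronic energy and a barrier is counted from the reactant at its lowest located minimum, unless something else is named. The climb to the saddle point comes out as a 5.0 kcal/mol barrier above the reactant at its lowest located minimum, in electronic energy at ωB97X-D/def2-TZVP//B3LYP-D3(BJ)/def2-SVP in the gas phase. And where does the step end? The calculation closes it with a reaction energy of -12.6 kcal/mol between the reactant and the product, each at its lowest located minimum, in electronic energy at ωB97X-D/def2-TZVP//B3LYP-D3(BJ)/def2-SVP in the gas phase.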